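Read from the left, `CC(=O)N(C)c1cccc([C:3]2=[CH:4][C:1](=[O:9])[C:10](=[O:6])[O:5]2)c1>>CC(=O)N(C)c1cccc([C:3]([CH:4]=[C:1]=[O:9])=[O:5])c1.[C-:10]#[O+:6]` puts a substituted phenyl group on C3 and a carbonyl oxygen on each of C1 and C10. The step drawn here, read from left to right, is a loss of carbon monoxide from a furan-2,3-dione to an alpha-oxoketene.

What is the reactant, atom by atom? It is `CC(=O)N(C)c1cccc([C:3]2=[CH:4][C:1](=[O:9])[C:10](=[O:6])[O:5]2)c1`, and its ring has five members, one of them oxygen. O5 links C3 to C10, C10 is bonded to C1, C1 is bonded to C4, and C3 and C4 share the double bond of the ring. C4 carries one hydrogen. C10 has three partners, O5, O6 and C1, and carries no hydrogen. C1 also has three partners: O9, C4 and C10. The phenyl group on C3 bears, in the meta position, a nitrogen that carries a methyl group and an acetyl group.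

What stands on the product side? There are two molecules, `CC(=O)N(C)c1cccc([C:3](=[O:5])[CH:4]=[C:1]=[O:9])c1` and `[C-:10]#[O+:6]`. The organic one is an open chain. In it C3 is a ketone carbon between the phenyl group and C4, doubly bonded to O5, and C1 is the ketene carbon, doubly bonded to both C4 and O9. The other is carbon monoxide, with C10 triply bonded to O6, a formal negative charge on C10 and a formal positive charge on O6.

Which bonds differ between the two sides? Two bonds break: O5-C10 and C10-C1. No bond joins a new pair of atoms. O5-C3 rises to a double bond, C1-C4 rises to a double bond, and C4-C3 drops to a single bond.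

Electronic energies in the gas phase are used throughout; reaction energies are differences between the separate, relaxed molecules of the two sides; the geometries come from B3LYP-D3(BJ)/def2-SVP and stay the same at both levels. From B3LYP-D3(BJ)/def2-SVP to ωB97M-V/def2-TZVP this step's reaction energy goes from 22.4 kcal/mol to 14.2 kcal/mol: a shift of -8.2 kcal/mol. For this class (350 counted steps), the same change of level shifts the reaction energy by -8.0 kcal/mol in the median, by -8.7 kcal/mol to -6.3 kcal/mol in eight of ten; among those counted, this step lies inside that span. For a further step of this class, the estimate of the reaction energy at ωB97M-V/def2-TZVP is the value at B3LYP-D3(BJ)/def2-SVP less 8.0 kcal/mol; the margin is 1.7 kcal/mol, as far as that span reaches from the median; what the margin covers is the shift's spread among the counted steps, not the error of either level. For this step the rule yields 22.4 kcal/mol less 8.0 kcal/mol, that is 14.4 kcal/mol, where ωB97M-V/def2-TZVP gives 14.2 kcal/mol; the difference, 0.2 kcal/mol, is inside the margin.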